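How much does the barrier of this step depend on the level of theory?

Begin with the ring of atoms in which the bonds change: at the saddle point of `CC(=O)/[CH:2]=[N+:7](/C)[O-:9].CS(=O)(=O)/[CH:3]=[CH:5]/C>>CC(=O)[C@H:2]1[N:7](C)[O:9][C@H:3](S(C)(=O)=O)[C@H:5]1C`, the reacting atoms C2, N7, O9, C3 and C5 form a ring of five atoms. The step drawn here, read from left to right, is a 1,3-dipolar cycloaddition of a nitrone to an alkene. On the left, C2 carries the carbonyl group and is double-bonded to N7, which bears a methyl group and O9. N7 has the positive formal charge and O9 the negative one. In the partner, C3 bears the methylsulfonyl group and C5 a methyl group. Two bonds form, C2-C5 and O9-C3. C2-N7 drops to a single bond, and so does C5-C3. The saddle point is endo, with the carbonyl group on C2 s-trans to the C2-N7 double bond.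

The saddle point and the minima on both sides were optimised at B3LYP-D3(BJ)/def2-SVP, and every other level is a single point on those geometries. How high is the barrier at each level? What is the reaction energy at each? And what shift separates each level from the geometry's own?

For the energies, the level is B3LYP-D3(BJ)/def2-SVP in the gas phase, the energies are given in electronic energy and a barrier is counted from the separated molecules, unless something else is named. On that footing the calculation finds a barrier that comes to 4.1 kcal/mol above the separated molecules, in electronic energy at B3LYP-D3(BJ)/def2-SVP in the gas phase.

Take the same basis set with the dispersion term taken away: that single point gives a barrier that comes to 16.4 kcal/mol above the separated molecules, in electronic energy at B3LYP/def2-SVP//B3LYP-D3(BJ)/def2-SVP in the gas phase. A second basis set, with the dispersion term back in place, brings a barrier that comes to 5.7 kcal/mol above the separated molecules, in electronic energy at B3LYP-D3(BJ)/6-31G(d)//B3LYP-D3(BJ)/def2-SVP in the gas phase. On that same basis set, the next single point yields a barrier that comes to 6.9 kcal/mol above the separated molecules, in electronic energy at M06-2X/6-31G(d)//B3LYP-D3(BJ)/def2-SVP in the gas phase. The last two single points share one functional. The first of them has a barrier that comes to 3.2 kcal/mol above the separated molecules, in electronic energy at PBE0-D3(BJ)/def2-SVP//B3LYP-D3(BJ)/def2-SVP in the gas phase. The second, with its own basis set, has a barrier that comes to 10.7 kcal/mol above the separated molecules, in electronic energy at PBE0-D3(BJ)/def2-TZVP//B3LYP-D3(BJ)/def2-SVP in the gas phase.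

Now the reaction energies, beginning at the geometry's own level. The step has a reaction energy that comes to -31.5 kcal/mol between the separate, relaxed molecules of the two sides, in electronic energy at B3LYP-D3(BJ)/def2-SVP in the gas phase. Taking the levels in the same order, the first single point returns a reaction energy that comes to -20.7 kcal/mol between the separate, relaxed molecules of the two sides, in electronic energy at B3LYP/def2-SVP//B3LYP-D3(BJ)/def2-SVP in the gas phase. Next stands a reaction energy that comes to -30.3 kcal/mol between the separate, relaxed molecules of the two sides, in electronic energy at B3LYP-D3(BJ)/6-31G(d)//B3LYP-D3(BJ)/def2-SVP in the gas phase. Then comes a reaction energy that comes to -39.1 kcal/mol between the separate, relaxed molecules of the two sides, in electronic energy at M06-2X/6-31G(d)//B3LYP-D3(BJ)/def2-SVP in the gas phase. The shared functional closes the series with a reaction energy that comes to -37.8 kcal/mol between the separate, relaxed molecules of the two sides, in electronic energy at PBE0-D3(BJ)/def2-SVP//B3LYP-D3(BJ)/def2-SVP in the gas phase. Its second basis set brings a reaction energy that comes to -29.2 kcal/mol between the separate, relaxed molecules of the two sides, in electronic energy at PBE0-D3(BJ)/def2-TZVP//B3LYP-D3(BJ)/def2-SVP in the gas phase.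

Now set the barriers against the geometry's own level, starting with the dispersion term. At B3LYP-D3(BJ)/def2-SVP, in electronic energy, the D3(BJ) dispersion term lowers the barrier, counted from the separated molecules, by 12.3 kcal/mol. Next is the second basis set: from B3LYP-D3(BJ)/def2-SVP to B3LYP-D3(BJ)/6-31G(d)//B3LYP-D3(BJ)/def2-SVP the barrier, counted from the separated molecules, rises by 1.6 kcal/mol; both barriers are in electronic energy in the gas phase. The single point that shares this basis set comes after it: from B3LYP-D3(BJ)/def2-SVP to M06-2X/6-31G(d)//B3LYP-D3(BJ)/def2-SVP the barrier, counted from the separated molecules, rises by 2.8 kcal/mol; both barriers are in electronic energy in the gas phase. Then the shared functional, on its first basis set: from B3LYP-D3(BJ)/def2-SVP to PBE0-D3(BJ)/def2-SVP//B3LYP-D3(BJ)/def2-SVP the barrier, counted from the separated molecules, moves by 0.9 kcal/mol: the two values count as about the same; both barriers are in electronic energy in the gas phase. On its second basis set, from B3LYP-D3(BJ)/def2-SVP to PBE0-D3(BJ)/def2-TZVP//B3LYP-D3(BJ)/def2-SVP the barrier, counted from the separated molecules, rises by 6.6 kcal/mol; both barriers are in electronic energy in the gas phase.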